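Take the step as drawn, `C1CC1[C:7]#[N+:2][O-:5].C[C:1](C)=[N:9]C(F)(F)F>>C[C:1]1(C)[O:5][N:2]=[C:7](C2CC2)[N:9]1C(F)(F)F`, and start with what sits on the reacting atoms. On the left, C7 carries a cyclopropyl ring and a triple bond to N2; N2 holds a formal plus charge and is bonded to O5, which holds a formal minus charge. What does the other partner bring? Its C1 carries two methyl groups, its N9 carries a trifluoromethyl group, and a double bond joins C1 and N9. Now look at the right-hand side. Two new bonds appear: C7-N9 forms and O5-C1 forms. C7-N2 drops to a double bond, and N9-C1 drops to a single bond. Every group you have just met stays on its atom, and the product holds a five-membered ring running through C1, O5, N2, C7 and N9.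

The step drawn here, read from left to right, is a 1,3-dipolar cycloaddition of a nitrile oxide to an imine. The transition state has its reacting atoms in a ring of five atoms.

So what do you want to know? How high is the barrier? Does its number change when the method for the energy changes, and by how much? And where does the step end? You need a convention to answer any of this: unless something else is named, an energy here is an electronic energy at ωB97M-V/def2-TZVP on geometries from B3LYP-D3(BJ)/def2-SVP in the gas phase and a barrier is counted from the separated molecules. The calculation finds a barrier that comes to 8.3 kcal/mol above the separated molecules, in electronic energy at ωB97M-V/def2-TZVP//B3LYP-D3(BJ)/def2-SVP in the gas phase.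

Hold on to that figure and swap the method. What do you see then? Level after level on the same structures (the saddle point and the minima on both sides, from B3LYP-D3(BJ)/def2-SVP), the barrier in electronic energy above the separated molecules in the gas phase reads 4.3 kcal/mol at B3LYP-D3(BJ)/def2-SVP, 9.5 kcal/mol at B3LYP-D3(BJ)/def2-TZVP, 8.9 kcal/mol at M06-2X/6-311+G(d,p), 6.3 kcal/mol at M06-2X/6-31G(d) and 8.3 kcal/mol at ωB97M-V/def2-TZVP. Now measure the others one at a time against the level that produced the geometries. In electronic energy in the gas phase, the change from B3LYP-D3(BJ)/def2-SVP to B3LYP-D3(BJ)/def2-TZVP//B3LYP-D3(BJ)/def2-SVP raises the barrier, counted from the separated molecules, by 5.2 kcal/mol. Next comes the other method, which appears here on two basis sets. In electronic energy in the gas phase, the change from B3LYP-D3(BJ)/def2-SVP to M06-2X/6-311+G(d,p)//B3LYP-D3(BJ)/def2-SVP raises the barrier, counted from the separated molecules, by 4.6 kcal/mol. And its second basis set? In electronic energy in the gas phase, the change from B3LYP-D3(BJ)/def2-SVP to M06-2X/6-31G(d)//B3LYP-D3(BJ)/def2-SVP raises the barrier, counted from the separated molecules, by 2.0 kcal/mol.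

Where does the step lead? The path has a reaction energy of -30.5 kcal/mol between the minima at the two ends of the path, in electronic energy at B3LYP-D3(BJ)/def2-SVP in the gas phase. The path also has a reaction energy of -37.0 kcal/mol between the minima at the two ends of the path, in electronic energy at ωB97M-V/def2-TZVP//B3LYP-D3(BJ)/def2-SVP in the gas phase.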